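`C1CC1[C:9]#[N+:4][O-:8].COC[CH:7]=[CH2:2]`

Two bonds have to be made in this addition, C9-C2 and O8-C7, and none is broken outright. The partners are `C1CC1[C:9]#[N+:4][O-:8]`, in which a cyclopropyl ring sits on C9 and the formally positive N4 carries the formally negative O8, and `COC[CH:7]=[CH2:2]`, whose terminal methylene C2 is joined to C7, the carbon that bears the methoxymethyl group. The product is `COC[C@H:7]1[O:8][N:4]=[C:9](C2CC2)[CH2:2]1`. Reading the drawn structures against each other, C9-N4 drops to a double bond and C2-C7 drops to a single bond. The new ring of the product holds five atoms: C7, O8, N4, C9 and C2. C7 becomes a stereocentre in it. The cyclopropyl ring and the ether chain pass through unchanged as drawn.

Several things are left open by the drawings. Where on the path does the transition state lie? How high is it? How far has each of the two new bonds come at a given point, and does the path have one stage or several? These are taken in turn along the path, from the reactant end to the product end.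

Two conventions are needed for this. On the electronic descriptors, charges are IAO charges and bond orders are Wiberg bond orders in the IAO basis. On the energies, unless something else is named, an energy here is an electronic energy at B3LYP-D3(BJ)/def2-SVP in the gas phase, and a barrier is counted from the complex of the two partners.

The place to begin is the two gaps that must close, from C9 to C2 and from O8 to C7, at the reactant end of the path. In the calculation, 4% into the stretch of the path in which the bonds change, the electronic energy at B3LYP-D3(BJ)/def2-SVP in the gas phase stands at 7.6 kcal/mol above the complex of the two partners; C9-C2 is 2.57 Å long (bond order 0.06), O8-C7 is 2.60 Å long (0.05).

The next thing to locate is the top of the profile. According to the computed path, the transition state lies at 33% of the stretch of the path in which the bonds change, and judged by how far the bond changes have come, the transition state is early. At the transition state the reacting atoms form a ring of five atoms. The climb itself comes out as a 12.5 kcal/mol barrier in electronic energy above the complex of the two partners at B3LYP-D3(BJ)/def2-SVP in the gas phase. A single-point evaluation on the same geometries yields a 15.3 kcal/mol barrier in electronic energy above the complex of the two partners at ωB97M-V/def2-TZVP//B3LYP-D3(BJ)/def2-SVP in the gas phase.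

Beyond the top, the question is where each new bond passes its midpoint. For the carbon-carbon bond, C9-C2 is half changed at 46% of the stretch of the path in which the bonds change. For the carbon-oxygen bond, O8-C7 is half changed at 56% of that stretch. As to the overall form of the profile, the path runs in one stage.

What remains is the product end, where the two contacts are to be inspected as bonds of the closed ring. There, 100% into the stretch of the path in which the bonds change, the electronic energy at B3LYP-D3(BJ)/def2-SVP in the gas phase stands at 30.8 kcal/mol below the complex of the two partners; C9-C2 is 1.54 Å long (bond order 0.97), O8-C7 is 1.61 Å long (0.84).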